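A: The first look goes to the drawing: `c1ccccc1C(/[CH:1]=[CH:7]/C1CCCCC1)=O.[CH:4]1=[CH:6]C[CH:2]=[CH:8]1.N(C1CCCCC1)C(Nc1cc(cc(C(F)(F)F)c1)C(F)(F)F)=S>>c1ccccc1C(=O)[C@@H:1]1[C@@H:7](C2CCCCC2)[C@H:6]2[CH:4]=[CH:8][C@@H:2]1C2.C(NC1CCCCC1)(Nc1cc(cc(C(F)(F)F)c1)C(F)(F)F)=S`. The forecaster thought both new bonds would form in one uneven act. It expected the aryl cyclohexyl thiourea to make no bonds.

B: What did it have to go on?

A: The forecaster saw the structures, the changing bonds, the method and what was asked, but no number.

B: Then what job would the thiourea have?

A: The forecaster reasoned that its two nitrogen-bound hydrogens would clasp the ketone oxygen. That clasp should draw electron density out of the substrate.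

B: And which of the forming bonds did it favour?

A: The forecaster reasoned that C7 would be the more electrophilic end of the alkene. It expected C7-C6 to run ahead of C1-C2. It also expected negative charge to flow from C1 into the carbonyl.

B: C7 carries the cyclohexyl group, though.

A: That group should hinder close approach at C7. Its weak donation should also reduce the electrophilicity there. The forecaster concluded that both effects would moderate the gap between the two forming bonds.

B: What about the height of the barrier?

A: The cyclopentadiene should be a highly reactive partner. The substrate should be only a moderate one. The forecaster thought the clasp of the thiourea would take something off the barrier.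

B: Now the calculation. What kind of step is this?

A: The drawing shows a Diels-Alder reaction of an unsaturated carbonyl compound with a thiourea beside it.

B: Which bonds change in the drawing?

A: C7-C6 and C1-C2 form, C1-C7 falls to a single bond, C6-C4 and C8-C2 drop to single bonds, and C4-C8 becomes a double bond.

B: Where do the energies come from?

A: Behind both geometries and energies stands OrbMol v2 (a neural network potential). The potential approximates ωB97M-V with def2-TZVPD. Energies and geometries both include a correction from a small network taught on like steps at the potential's target DFT level. Barriers count from the minimum on the reactant side, as gas-phase electronic energy; in that minimum the molecules lie together as a single complex.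

B: How high is the climb?

A: The computation finds a 16.8 kcal/mol barrier. The blind forecast of 15.0 kcal/mol for the barrier was 1.8 kcal/mol too low. Only one starting arrangement and conformer of the partners was followed.

B: And the step overall?

A: Overall the step has a reaction energy that comes to -22.3 kcal/mol between the path's two minima, the products staying together as one complex.

B: How far have the bonds changed at the saddle point?

A: The Wiberg bond orders come from GFN2-xTB. The two forming bonds appear as C7-C6 with a bond order of 0.39 in the transition structure and C1-C2 with a bond order of 0.18. The saddle point also has C1-C7 with a bond order of 1.42 and C6-C4 with a bond order of 1.42. Beside these stand C4-C8 with a bond order of 1.38 and C8-C2 with a bond order of 1.54.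

B: What are the distances in the product?

A: The product has C7-C6 of length 1.56 Å at the path's end and a C1-C2 distance of 1.58 Å at the path's end.

B: And at the transition state, bond by bond?

A: The computed structure has C7-C6 measuring 2.07 Å at the saddle point. The forecast of 2.10 Å for C7-C6 turned out 0.03 Å too long.

B: The other bond?

A: Here the structure has C1-C2 at 2.48 Å at the saddle point. The guess of 2.50 Å for C1-C2 lay 0.02 Å too long. The drawing leaves out a hydrogen bond from a hydrogen on nitrogen of the aryl cyclohexyl thiourea to a carbonyl oxygen, present at all three points. The carbonyl group on the alkene lies away from the diene (exo), and the other approach is not told here.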